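Question: for the rearrangement of `N[C:9]1=[N:4]C[C:7](=O)[CH2:6]N1` to `N[C@@]1(N2CC2=O)CN1`, how high is the barrier at each level of theory applied to the same stationary points?

The bonds change in a ring of four reacting atoms at the saddle point: N4, C9, C6 and C7. The labelled reaction is `N[C:9]1=[N:4]C[C:7](=O)[CH2:6]N1>>N[C@:9]1([N:4]2C[C:7]2=O)N[CH2:6]1`. In the reactant `N[C:9]1=[N:4]C[C:7](=O)[CH2:6]N1` these atoms belong to a six-membered ring. C9 carries the amino group and is doubly bonded to N4. C7 is the carbonyl carbon, and C6 is the methylene group between C7 and the ring nitrogen that bears a hydrogen. Reading the product `N[C@:9]1([N:4]2C[C:7]2=O)N[CH2:6]1` against this, the bond C6-C7 breaks. The methylene carbon is handed over to the guanidine carbon, so that C6-C9 forms. The carbonyl carbon is taken up by the nitrogen, so that C7-N4 forms. The bond C9-N4 drops to a single bond. The product holds two three-membered rings joined at C9: one contains C9, C6 and the nitrogen that bears a hydrogen, the other contains N4, C7 and the methylene group that was already bonded to N4.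

The saddle point and the minima on both sides of it were optimised at B3LYP-D3(BJ)/def2-SVP, and the other levels are single points on those structures. What is open, then: how high is the barrier at the level of the geometries, what do the other three levels give, what does the dispersion term contribute, and how far is each of the two triple-zeta levels from the starting value?

The convention comes before any number: unless something else is named, an energy here is an electronic energy at B3LYP-D3(BJ)/def2-SVP in the gas phase, and a barrier is counted from the minimum at the reactant end of the path. For this exchange of two bonds, the barrier in electronic energy above the minimum at the reactant end of the path in the gas phase, always with the saddle point and the minima on both sides as optimised at B3LYP-D3(BJ)/def2-SVP, comes to 98.8 kcal/mol at B3LYP-D3(BJ)/def2-SVP, 98.9 kcal/mol at B3LYP/def2-SVP, 95.5 kcal/mol at M06-2X/def2-TZVP and 97.6 kcal/mol at ωB97M-V/def2-TZVP.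

The reaction energy is a separate matter. At the level of the geometries the product end of the path lies at a 58.2 kcal/mol reaction energy in electronic energy between the minima at the two ends of the path at B3LYP-D3(BJ)/def2-SVP in the gas phase. With the dispersion term left out, the calculation finds a 57.4 kcal/mol reaction energy in electronic energy between the minima at the two ends of the path at B3LYP/def2-SVP//B3LYP-D3(BJ)/def2-SVP in the gas phase. Next comes a 53.2 kcal/mol reaction energy in electronic energy between the minima at the two ends of the path at M06-2X/def2-TZVP//B3LYP-D3(BJ)/def2-SVP in the gas phase. The fourth value is a 56.6 kcal/mol reaction energy in electronic energy between the minima at the two ends of the path at ωB97M-V/def2-TZVP//B3LYP-D3(BJ)/def2-SVP in the gas phase.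

Now the shifts of the barrier, in the same order of levels. As for dispersion, at B3LYP-D3(BJ)/def2-SVP, in electronic energy, the D3(BJ) dispersion term moves the barrier, counted from the minimum at the reactant end of the path, by 0.2 kcal/mol, which counts as about the same. For the next level, going from B3LYP-D3(BJ)/def2-SVP to M06-2X/def2-TZVP//B3LYP-D3(BJ)/def2-SVP, in electronic energy in the gas phase, lowers the barrier, counted from the minimum at the reactant end of the path, by 3.2 kcal/mol. Finally, going from B3LYP-D3(BJ)/def2-SVP to ωB97M-V/def2-TZVP//B3LYP-D3(BJ)/def2-SVP, in electronic energy in the gas phase, lowers the barrier, counted from the minimum at the reactant end of the path, by 1.1 kcal/mol.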